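The ring in which the bonds change has six atoms at the transition state, and the labelled reaction names them: `CC(C)(C)/[CH:7]=[CH:6]\[CH2:1][O:2][CH:9]=[CH2:3]>>CC(C)(C)[C@H:7]([CH2:3][CH:9]=[O:2])[CH:6]=[CH2:1]`. Going round it gives C3, C9, O2, C1, C6 and C7, and at the saddle point this ring has a boat shape.

What is drawn on the left? The reactant `[CH2:3]=[CH:9][O:2][CH2:1]/[CH:6]=[CH:7]\C(C)(C)C` is an allyl vinyl ether. On one side O2 carries C9, which is double-bonded to the methylene end C3. On the other side O2 carries the methylene C1, which is bonded to C6, and C6 carries a double bond to C7. The tert-butyl group stands on C7, and across that double bond it lies cis to C1.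

Which atoms become bonded? C3 and C7 are the two ends of the chain, with C9, O2, C1 and C6 between them. C3-C7 forms, joining a methylene end to the carbon that bears the tert-butyl group. On the opposite side of the ring O2-C1 breaks, and the oxygen stays bonded to C9 alone.

Where do the double bonds go? The reactant has two carbon-carbon double bonds. C3-C9 drops to a single bond, and C6-C7 drops to a single bond. C9-O2 rises to a double bond, and C9 is now an aldehyde carbon. C1-C6 rises to a double bond, and C1 is now the methylene end of a vinyl group.

What stands on the right? In the product `[CH2:1]=[CH:6][C@@H:7]([CH2:3][CH:9]=[O:2])C(C)(C)C` the carbon atoms form one unbroken chain running C1, C6, C7, C3, C9, with O2 at its end. C7 is a stereocentre: its four substituents are a hydrogen, the tert-butyl group, the vinyl group of C6 and C1, and the methylene C3, which is bonded in turn to the aldehyde carbon.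

How high is the pass between these two structures?

Energies are electronic, at B3LYP-D3(BJ)/def2-SVP; the barrier is counted from the minimum at the reactant end of the path; each number in a solvent rests on single points at the gas-phase geometries and is set against the gas phase; 0.5 kcal/mol or less counts as about the same. The calculation finds a barrier of 33.2 kcal/mol in the gas phase.

For acetonitrile, the conductor-like model lowers the barrier by 1.5 kcal/mol; SMD lowers it by 1.0 kcal/mol. For toluene, the conductor-like model lowers the barrier by 0.7 kcal/mol; SMD lowers it by 0.5 kcal/mol: the second counts as about the same as in the gas phase. Acetonitrile leaves the barrier 0.8 kcal/mol below where toluene leaves it, both in the conductor-like model.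

By charge is meant the IAO charge. The labelled atoms are C1, O2, C3, C6, C7 and C9 as drawn, and at them C3-C7 forms, O2-C1 breaks, C9-O2 rises to a double bond, C1-C6 rises to a double bond, C3-C9 drops to a single bond and C6-C7 drops to a single bond. Signs aside, the labelled atoms bear 0.14 e more charge at the transition state than at the reactant end of the path. In every 100 steps computed alike whose labelled atoms bear over 0.10 e more charge, signs aside, at the transition state, acetonitrile in the conductor-like model lowers the barrier in 71, raises it in 9 and leaves it about the same in 20: this step belongs to the 71 with the lower barrier; in SMD acetonitrile lowers this step's barrier.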